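`C[SiH:4](C)[C@H:5]1[CH:2]=[CH:6][CH:3]=[C:1]1c1cccc(Cl)c1`

A dimethylsilyl group sits on C5 of a five-membered ring, and a chlorophenyl ring sits on the neighbouring C1: `C[SiH:4](C)[C@H:5]1[CH:2]=[CH:6][CH:3]=[C:1]1c1cccc(Cl)c1>>C[SiH:4](C)[C@@H:2]1[CH:5]=[C:1](c2cccc(Cl)c2)[CH:3]=[CH:6]1`.

The step drawn here, read from left to right, is a [1,5]-sigmatropic shift of a silyl group around a cyclopentadiene ring.

What does the reactant hold? Its ring is a cyclopentadiene with two double bonds, C2-C6 and C3-C1. C5 is the one saturated ring carbon and a stereocentre. It bears a hydrogen and the silicon Si4, which in turn bears two methyl groups and a hydrogen of its own. C1 bears the aryl ring, whose chlorine stands meta to the bond that joins the two rings. C2 is the other ring neighbour of C5. C2, C6 and C3 each bear one hydrogen.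

Which bonds to silicon change? Si4-C5 breaks and Si4-C2 forms. The silicon thus passes between two ring atoms that are already bonded to each other, and the five ring atoms stay joined in the same sequence. The two methyl groups and the hydrogen stay on Si4.

What becomes of the double bonds of the ring? C5-C1 rises to a double bond, and C6-C3 rises to a double bond. C2-C6 drops to a single bond, and C3-C1 drops to a single bond. All four changes belong to the same step.

What is new in the product, `C[SiH:4](C)[C@H:2]1[CH:6]=[CH:3][C:1](c2cccc(Cl)c2)=[CH:5]1`? C2 is now the saturated ring carbon and a stereocentre, bearing Si4 and a hydrogen, and C5, with one hydrogen, stands between C2 and the aryl-bearing C1.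

Both barriers are electronic energies in the gas phase, counted from the reactant at its lowest located minimum, on geometries from B3LYP-D3(BJ)/def2-SVP.

From M06-2X/def2-TZVP to ωB97M-V/def2-TZVP this step's barrier goes from 12.0 kcal/mol to 13.1 kcal/mol: by +1.1 kcal/mol. Eight of ten of the 212 steps of its class computed alike show a move between +0.7 kcal/mol and +1.1 kcal/mol, with a median of +1.0 kcal/mol: this step lies at the upper edge of that span. In eight of ten or more of these steps the class's median, added to the barrier at M06-2X/def2-TZVP, gave the barrier at ωB97M-V/def2-TZVP to within 0.3 kcal/mol: on a next step of the class computed alike allow for that much. For this step the sum is 13.0 kcal/mol and the barrier at ωB97M-V/def2-TZVP 13.1 kcal/mol: 0.1 kcal/mol apart, within the allowance.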